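Which bonds have to be made, and which broken, in `CC[C:1]#[N+:4][N-:7]C.FC(F)(F)[C:9]#[CH:2]>>CC[c:1]1[n:4][n:7](C)[cH:2][c:9]1C(F)(F)F`? The step drawn here, read from left to right, is a 1,3-dipolar cycloaddition of a nitrile imine to an alkyne. Two bonds form, C1-C9 and N7-C2. None breaks outright: C1-N4 and C9-C2 each keep their two atoms linked, and each is drawn as a triple bond on the left and as a ring bond on the right.

What are the two molecules? Take the one on the left of the plus sign in words you can read off its atoms: a chain of C1, N4 and N7 with a group at each end. C1 carries an ethyl group and is triply bonded to N4. N4 bears the formal positive charge and has no substituent of its own, just its two neighbours C1 and N7. N7 bears the formal negative charge and carries a methyl group. And the partner? It is a terminal alkyne. C2 is the end of the triple bond and carries a hydrogen; C9 is the inner alkyne carbon and carries the trifluoromethyl group.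

Which end meets which? As drawn, C1 joins C9, the carbon with the trifluoromethyl group, and N7 joins C2, the carbon with the hydrogen. Does anything leave? No: every atom of both molecules stays in the product. What is new there is a five-membered ring of C1, N4, N7, C2 and C9, closed by the two new bonds, and the drawn product carries no formal charges.

Counted from the complex of the two partners: electronic energies, gas phase, geometries from B3LYP-D3(BJ)/def2-SVP throughout. The barriers here count from the complex to which the two molecules first bind: at B3LYP-D3(BJ)/def2-SVP it lies 6.8 kcal/mol below them, and from them the barrier would read -3.1 kcal/mol, a negative number. The depth of the complex is no sharp number here: in a double-zeta basis close partners borrow each other's basis functions, and that lowers both the complex and the transition state by a few kcal/mol against the separated molecules. At B3LYP-D3(BJ)/def2-SVP this step's barrier is 3.7 kcal/mol, at B3LYP-D3(BJ)/def2-TZVP 4.5 kcal/mol: a move by +0.8 kcal/mol. Among the 153 steps of its class computed alike the median move is +0.8 kcal/mol; between 0.0 kcal/mol and +1.3 kcal/mol lie eight of ten: this step lies inside that span. What to allow for on a next step of this class computed alike: 0.8 kcal/mol around the barrier at B3LYP-D3(BJ)/def2-SVP with the class's median added, as in eight of ten or more of these steps. For this step too the sum came within the allowance: 4.5 kcal/mol, 0.0 kcal/mol from its barrier at B3LYP-D3(BJ)/def2-TZVP; with nothing added the two barriers lie 0.8 kcal/mol apart; this step is one of the 153 steps counted.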